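Groups at the reacting atoms, straight off the drawing: `COC(=O)c1ccc(N=[C:1]=[N:7]C)cc1.[O:2]=[CH:4][OH:6]>>COC(=O)c1ccc(/N=[C:1](/[NH:7]C)[O:2][CH:4]=[O:6])cc1`. As drawn, from left to right, this step is an addition of a carboxylic acid to a carbodiimide over a ring of six, giving the O-acylisourea.

The carbodiimide carbon C1 has two neighbours, both nitrogens, with a double bond to each and no carbon attached. N7 carries a methyl group. The other nitrogen sits on a benzene ring, and para to it on that ring stands a methyl ester group. The acid is formic acid: C4 carries one hydrogen, the doubly bonded O2 and the hydroxyl oxygen O6, and O6 holds H6.

Now the bonds. Two bonds form and one breaks. O2 attaches to the carbodiimide carbon, and that new bond is C1-O2. H6 passes from O6 to N7: O6-H6 breaks and N7-H6 forms. As drawn, H6 ends on the methyl-bearing nitrogen, and the aryl-bearing nitrogen gets no hydrogen. N7-C1 drops to a single bond. On the acid side, O2-C4 drops to a single bond and C4-O6 rises to a double bond.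

In the product, C1 has three neighbours, all heteroatoms: the aryl-bearing nitrogen by a double bond, N7 and O2 by single bonds. N7 holds its methyl group and the former H6. O2 links C1 to the formyl carbon C4, whose carbonyl oxygen is O6. No atom carries a formal charge on either side of the arrow.

Every barrier here is an electronic energy at B3LYP-D3(BJ)/def2-SVP; the zero of every barrier is the separated molecules; the structures are the gas-phase ones throughout, and a solvent model is laid on them in single-point calculations. This step has a barrier of 5.7 kcal/mol in a conductor-like polarizable continuum model of acetonitrile and one of 6.4 kcal/mol in the SMD (solvation model based on density) continuum model of acetonitrile, a shift of +0.7 kcal/mol with the change of model. Looking at all 69 counted steps of this class, the shifts centre on a median of +0.8 kcal/mol, with eight of ten inside +0.5 kcal/mol to +1.2 kcal/mol; this step belongs to those counted and lies within that span. For a further step that belongs to this class, add 0.8 kcal/mol to the value in the conductor-like model of acetonitrile, and the result estimates that step's barrier in the SMD model of acetonitrile, plus or minus 0.4 kcal/mol (so far does the span reach from its median); the margin is on the shift alone, not on how true either model is. Carried out on this step, the rule gives 5.7 kcal/mol plus 0.8 kcal/mol, that is 6.5 kcal/mol, beside 6.4 kcal/mol computed in the SMD model of acetonitrile, and that leaves 0.1 kcal/mol, inside the margin; the barrier in the conductor-like model of acetonitrile, left as it is, lies 0.7 kcal/mol from the value computed in the SMD model of acetonitrile. On the same geometries the more reliable ωB97M-V/def2-TZVP puts this step's gas-phase barrier 6.8 kcal/mol higher than B3LYP-D3(BJ)/def2-SVP does.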